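`C[C:2]1=[CH:9][CH:6]=[CH:1]C1.C[N:7]=[O:4]`

Two new bonds have to be made here: C2-N7 forms and C1-O4 forms. The carbon partner is `C[C:2]1=[CH:9][CH:6]=[CH:1]C1`, a five-membered ring whose diene unit runs C2, C9, C6, C1, with a methyl group on C2. The other partner is `C[N:7]=[O:4]`, where N7 carries a methyl group and is doubly bonded to O4. Going to the product `C[C@:2]12C[C@H:1]([CH:6]=[CH:9]1)[O:4][N:7]2C`, C2-C9 drops to a single bond and C6-C1 drops to a single bond. In the middle of the old diene, C9-C6 rises to a double bond. Across the other partner, N7-O4 drops to a single bond. Nothing is cut outright; every old link survives in the bicyclic product.

At the saddle point the reacting atoms form a ring of six atoms, and the approach located is the endo one.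

What I want to know as a synthetic chemist is plain enough. How high is the hill between the two free molecules and that saddle point? And if I am quoted a height, which height is it? The same saddle point can be given several values, each correct under its own convention, so the convention has to be stated before any value means anything. For what comes next, energies are given in electronic energy at ωB97M-V/def2-TZVP//B3LYP-D3(BJ)/def2-SVP in the gas phase, unless something else is named, and a barrier is counted from the separated molecules.

Under that convention the step shows an 11.3 kcal/mol barrier in electronic energy above the separated molecules at ωB97M-V/def2-TZVP//B3LYP-D3(BJ)/def2-SVP in the gas phase.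

What do other methods say when they are handed the very same structures? Side by side, on the geometries optimised at B3LYP-D3(BJ)/def2-SVP, the saddle point's and those of the minima on both sides, the barrier in electronic energy above the separated molecules in the gas phase comes to 2.5 kcal/mol at B3LYP-D3(BJ)/def2-SVP, 9.8 kcal/mol at B3LYP/6-31G(d), 10.9 kcal/mol at M06-2X/def2-TZVP, 9.6 kcal/mol at ωB97X-D/6-311+G(d,p) and 11.3 kcal/mol at ωB97M-V/def2-TZVP.

Each of these can also be read as a step away from the method that produced the geometries. Taking them in turn, going from B3LYP-D3(BJ)/def2-SVP to B3LYP/6-31G(d)//B3LYP-D3(BJ)/def2-SVP, in electronic energy in the gas phase, raises the barrier, counted from the separated molecules, by 7.3 kcal/mol. Next, going from B3LYP-D3(BJ)/def2-SVP to M06-2X/def2-TZVP//B3LYP-D3(BJ)/def2-SVP, in electronic energy in the gas phase, raises the barrier, counted from the separated molecules, by 8.4 kcal/mol. Likewise, going from B3LYP-D3(BJ)/def2-SVP to ωB97X-D/6-311+G(d,p)//B3LYP-D3(BJ)/def2-SVP, in electronic energy in the gas phase, raises the barrier, counted from the separated molecules, by 7.1 kcal/mol.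

That leaves the surroundings. What happens to the height when the gas is replaced by a continuum picture of a solvent? Two solvents were tried, each with two models. For the first solvent, going from the gas phase to a conductor-like polarizable continuum model of toluene at B3LYP-D3(BJ)/def2-SVP, in electronic energy, moves the barrier, counted from the separated molecules, by 0.4 kcal/mol, which counts as about the same. With the other model of the same solvent, going from the gas phase to the SMD (solvation model based on density) continuum model of toluene at B3LYP-D3(BJ)/def2-SVP, in electronic energy, moves the barrier, counted from the separated molecules, by 0.9 kcal/mol, which counts as about the same. Turning to the second solvent, going from the gas phase to a conductor-like polarizable continuum model of acetonitrile at B3LYP-D3(BJ)/def2-SVP, in electronic energy, moves the barrier, counted from the separated molecules, by 0.5 kcal/mol, which counts as about the same. Finally, going from the gas phase to the SMD (solvation model based on density) continuum model of acetonitrile at B3LYP-D3(BJ)/def2-SVP, in electronic energy, moves the barrier, counted from the separated molecules, by 1.0 kcal/mol, which counts as about the same.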